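Reading `CO[Si:3]C.C1CCC([SiH3:7])C1>>CO[Si@H:3](C)[SiH2:7]C1CCCC1` from left to right, two bonds have to form, Si3-Si7 and Si3-H7, and one has to break, Si7-H7. As drawn, from left to right, this step is an insertion of a silylene into the Si-H bond of a hydrosilane. Partner A is `CO[Si:3]C`, which bears Si3, and partner B is `[SiH3:7]C1CCCC1`, which bears H7 and Si7. Si3 carries a methoxy group and a methyl group and has no hydrogen. Si7 carries a five-membered carbon ring and three hydrogens, and H7 is the one of these that moves. In the product, Si3 holds the methoxy group, the methyl group, the former H7 and Si7.

How far apart are the reacting atoms at the saddle point? Does H7 stand nearer to Si3 or to Si7 there? Which of the two new bonds on Si3 has come further, and do the bonds change in one stage or in two?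

The optimised structure has Si3-Si7 at 2.42 Å and Si3-H7 at 1.78 Å and Si7-H7 at 1.70 Å at the transition state. For the migrating hydrogen, Si3-H7 at the transition state, 1.78 Å, is longer than Si7-H7, 1.70 Å. The ends of the path give the scale, with Si7-H7 measuring 1.50 Å at the reactant end of the path, Si3-H7 measuring 1.50 Å at the product end of the path and Si3-Si7 measuring 2.36 Å.

Distances alone leave the progress of each bond open. For that question, by bond order is meant the Wiberg bond order in the IAO basis, by charge the IAO charge, at B3LYP-D3(BJ)/def2-SVP. In the saddle-point structure, the bond order of Si3-Si7 at the transition state, 0.62, is larger than that of Si3-H7, 0.48. Si3-Si7 stands at 66% of its change in bond order at the transition state, and Si3-H7 stands at 51% of its change in bond order, while Si7-H7 stands at 52% of its change in bond order. Si3-Si7 is further along than Si3-H7 at the transition state. Taking the three bonds as a set, on average the three forming and breaking bonds stand at 57% of their change in bond order at the transition state, and the transition state is central. Along the path the bonds change in one stage, with a synchronicity of 0.91 at the transition state.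

Does charge build up on either partner along the way? The calculation places a net charge of -0.01 e on partner A at the transition state and a net charge of 0.01 e on partner B at the transition state.

How high is the climb to this saddle point? What follows is electronic energy at PBE0-D3(BJ)/def2-TZVP on geometries from B3LYP-D3(BJ)/def2-SVP in the gas phase, with each barrier counted from the complex of the two partners, wherever nothing else is named. In the calculation, level after level on the same structures (the saddle point and the minima on both sides, from B3LYP-D3(BJ)/def2-SVP), the barrier in electronic energy above the complex of the two partners in the gas phase reads 11.9 kcal/mol at B3LYP-D3(BJ)/def2-SVP, 13.4 kcal/mol at B3LYP/6-31G(d), 6.0 kcal/mol at PBE0-D3(BJ)/def2-SVP, 10.5 kcal/mol at ωB97M-V/def2-TZVP and 4.6 kcal/mol at PBE0-D3(BJ)/def2-TZVP.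

Where does the step end? The computed step has a reaction energy that comes to -40.6 kcal/mol between the minima at the two ends of the path, in electronic energy at PBE0-D3(BJ)/def2-TZVP//B3LYP-D3(BJ)/def2-SVP in the gas phase.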